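How does this step run, bond by bond, and how high is its barrier?

Let us start from the drawing, since everything we can say at this stage comes from it: `C=C[N:4]=[N+:6]=[N-:7].FC(F)(F)[C:1]#[C:8]C(F)(F)F>>C=C[n:4]1[n:6][n:7][c:8](C(F)(F)F)[c:1]1C(F)(F)F`. Partner A is `C=C[N:4]=[N+:6]=[N-:7]`, which bears N4, N6 and N7, and partner B is `FC(F)(F)[C:1]#[C:8]C(F)(F)F`, which bears C1 and C8. The vinyl group sits on N4, at one end of the chain of three nitrogens, and N7 at the other end carries no substituent. N6 stands between them. C1 and C8 each bear a trifluoromethyl group, which makes the two alkyne carbons alike as drawn.

As drawn, from left to right, this step is a 1,3-dipolar cycloaddition of an azide to an alkyne. Two bonds have to form, N4-C1 and N7-C8, and N6 gains no new partner. The product as drawn holds a five-membered ring with the vinyl group and both trifluoromethyl groups still in place.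

What can be reasoned from the structures alone, with no numbers in hand? The forecaster reasoned that any difference between the two new bonds would have to come from the azide end. It mistook the terminal nitrogen N7 for the more nucleophilic site, which in an azide is the substituted nitrogen, here N4. It also reasoned that the highest occupied orbital of the azide would donate into the lowest unoccupied orbital of the alkyne, and by the same mistake put the weight on N7 rather than N4. The vinyl group was thought to reduce the nucleophilicity at N4. The forecaster concluded that N7-C8 would be the shorter and more advanced bond at the transition state, with N4-C1 lagging. It reasoned that the trifluoromethyl groups would make the step facile, while the bending of both partners should still cost something.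

Now to the path itself. The path has a single stage. At its saddle point, the optimised structure has lengths of 2.16 Å for N4-C1 and 2.20 Å for N7-C8 at the transition state. The forecast of 2.30 Å for N4-C1 came out 0.14 Å too long, which counts as a hit. The forecast of 2.12 Å for N7-C8 came out 0.08 Å too short, which counts as a hit. For scale, the finished ring has N4-C1 at 1.37 Å at the product end of the path and N7-C8 at 1.36 Å.

How far has each new bond come by the saddle point? By bond order is meant the Wiberg bond order in the IAO basis, by charge the IAO charge, at B3LYP-D3(BJ)/def2-SVP. The calculation finds a bond order of 0.27 for N4-C1 at the transition state and a bond order of 0.27 for N7-C8. Among the bonds already present in the partners, the same structure has a bond order of 2.17 for N6-N7 and a bond order of 2.48 for C1-C8. N4-C1 has made 22% of its change in bond order, and N7-C8 has made 20% of its change in bond order. The blind forecast that N7-C8 would be further along than N4-C1 at the transition state does not hold: at the transition state, N4-C1 and N7-C8 are about equally far along.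

Where does that put the saddle point between the two ends? The saddle point is early.

How high is the climb to it? Here the level is ωB97M-V/def2-TZVP//B3LYP-D3(BJ)/def2-SVP in the gas phase, energies are told in electronic energy with zero-point energy and a barrier is measured from the complex of the two partners, save where something else is named. On that footing the step needs a barrier of 17.6 kcal/mol in electronic energy with zero-point energy above the complex of the two partners at ωB97M-V/def2-TZVP//B3LYP-D3(BJ)/def2-SVP in the gas phase. The blind forecast of 16.5 kcal/mol for the barrier in electronic energy with zero-point energy above the complex of the two partners at ωB97M-V/def2-TZVP//B3LYP-D3(BJ)/def2-SVP in the gas phase came out 1.1 kcal/mol too low, which counts as a hit.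

What does it cost to bend each partner into shape? The electronic distortion energy of partner B at B3LYP-D3(BJ)/def2-SVP in the gas phase, 9.3 kcal/mol, is smaller than that of partner A, 15.5 kcal/mol.

And where does the step end? It closes with a reaction energy that comes to -70.5 kcal/mol in electronic energy with zero-point energy between the minima at the two ends of the path at ωB97M-V/def2-TZVP//B3LYP-D3(BJ)/def2-SVP in the gas phase.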